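`C[CH:1]=[O:2].C=[N:8][CH:4](C)C`

Notes on the four-atom exchange step, for later. Start with what is drawn. C1 is an aldehyde carbon carrying one methyl group and one hydrogen, with O2 double-bonded to it. N8 holds a methylene end through a double bond, and on its other side it holds C4. C4 bears two methyl groups and one hydrogen, so it is the central carbon of an isopropyl group. The reaction as drawn is `C[CH:1]=[O:2].C=[N:8][CH:4](C)C>>C=[N:8][CH:1](C)[O:2][CH:4](C)C`.

Reading across the arrow: N8 keeps its methylene end but now sits on C1. C1 keeps its methyl group and still holds O2, and O2 now holds C4 with both of its methyl groups. So two bonds form, N8-C1 and C4-O2, while C4-N8 breaks and C1-O2 drops to a single bond. The reacting atoms N8, C1, O2 and C4 make up a ring of four atoms at the transition state.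

From the structures one would expect the lone pair on N8 to attack the aldehyde carbon C1. The forecaster reasoned that N8-C1 should start to form ahead of C4-O2. That addition would push electron density onto O2 and would build positive character on N8. The forecaster thought that such a nitrogen would make the isopropyl group ready to leave, and that O2 would be placed to take it up. The forecaster concluded that the path would run in two stages, first the addition and then the alkyl transfer from N8 to O2. The forecaster judged that the transition state would be central, with C4 midway between N8 and O2. The forecaster argued that carrying an alkyl group across a ring of four atoms should cost far more than an ordinary addition. Charge separation should also build up along the way, with no solvent to relieve it.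

Time to leave the drawings and walk the path. What follows is electronic energy at B3LYP-D3(BJ)/def2-SVP in the gas phase wherever nothing else is named, with each barrier counted from the complex of the two partners. Bond orders are Wiberg bond orders in the IAO basis.

Where along the path is the top of the climb? The transition state lies at 69% of the stretch of the path in which the bonds change. Three distances deserve a look in the molecule at this spot: the new contact from N8 to C1, and the two contacts that C4 makes to N8 and to O2. 69% into the stretch of the path in which the bonds change, the electronic energy at B3LYP-D3(BJ)/def2-SVP in the gas phase stands at 65.0 kcal/mol above the complex of the two partners; N8-C1 is 1.49 Å long (bond order 0.89), C4-O2 is 2.23 Å long (0.31), C4-N8 is 2.13 Å long (0.40).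

How high is the top? The climb comes out as a 65.0 kcal/mol barrier in electronic energy above the complex of the two partners at B3LYP-D3(BJ)/def2-SVP in the gas phase. Beside it stands a 68.7 kcal/mol barrier in electronic energy above the complex of the two partners at ωB97M-V/def2-TZVP//B3LYP-D3(BJ)/def2-SVP in the gas phase. As for the height, the blind forecast of 42.0 kcal/mol for the barrier in electronic energy above the complex of the two partners at B3LYP-D3(BJ)/def2-SVP in the gas phase lies 23.0 kcal/mol under the calculated value.

Which bond has moved furthest at the top? At the transition state, N8-C1 is further along than C4-N8, and N8-C1 is further along than C4-O2 at the transition state. C4-N8 is further along than C4-O2 at the transition state. The blind forecast that the transition state would be central does not hold: judged by how far the bond changes have come, the transition state is late.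

Do the bonds change together or one after the other? Three marks along the path help here: N8-C1 is half changed at 29% of the stretch of the path in which the bonds change; C4-N8 is half changed at 64% of that stretch; C4-O2 is half changed at 76% of that stretch. Along the path N8-C1 changes before C4-N8. Turning to the two new bonds, the blind forecast that N8-C1 would change before C4-O2 along the path holds: along the path N8-C1 changes before C4-O2. On the overall form of the climb and descent, the forecast that the path would run in two stages does not hold: the path has a single stage.

Next thing to look at is the ring once more, at the close of the stretch, with C4 now bound toward O2 and the contact to N8 the one to watch. 100% into the stretch of the path in which the bonds change, the electronic energy at B3LYP-D3(BJ)/def2-SVP in the gas phase stands at 27.1 kcal/mol above the complex of the two partners; N8-C1 is 1.44 Å long (bond order 0.99), C4-O2 is 1.68 Å long (0.81), C4-N8 is 2.42 Å long (0.04). The point at 100% of that stretch is not the path's end: its energy stands 28.7 kcal/mol above the minimum at the product end of the path. The step has a -1.6 kcal/mol reaction energy in electronic energy between the minima at the two ends of the path at B3LYP-D3(BJ)/def2-SVP in the gas phase.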